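The forecaster thought of the four-membered ring before anything else. I write the step down: `C[C:1]1=[C:9](C)[C@@H:2](Cc2ccccc2)[C:7]1=O>>C[C:1](/[C:9](C)=[CH:2]/Cc1ccccc1)=[C:7]=O`. I read the left side first. The ring holds four carbons: C1, C9, C2 and C7. C7 carries the oxygen. C1 and C9 each carry a methyl group, and a double bond joins them. C2 carries one hydrogen and the benzyl group. Now the right side. The ring is gone. C7 stands between C1 and the oxygen, with a double bond to each. C9 and C2 share a double bond, and the benzyl group stays on C2. So I can name the changes from the drawing alone. One bond breaks: C7-C2. C7-C1 rises to a double bond. C9-C2 rises to a double bond. C1-C9 drops to a single bond. The step drawn here, read from left to right, is an electrocyclic ring opening of a cyclobutenone to a vinylketene.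

I stay with the forecaster for a while. How high should the climb be? The forecaster reasoned that losing the four-membered ring would drive the opening. It mistakenly thought the ketene would add to that drive, though a ketene is high in energy and takes away from it. It expected the methyl groups on C1 and C9 to raise the reactant, which is probably mistaken, as methyl groups on a double bond normally lower an alkene's energy. It expected the benzyl group on C2 to rotate outward with ease. It judged the hydrogen on C2 to be the least demanding group to turn inward. It concluded that the barrier should come out somewhat below that of a bare cyclobutenone.

And the breaking bond? The forecaster pictured C7-C2 at the transition state as stretched but still bonded. It reasoned that the ring would give up only part of its energy by that point. It guessed one length for the bond from this picture. What about the look of the transition state? The forecaster judged that the stretching and the remaining bonding would balance. It expected a central transition state.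

Now I turn to the calculation. I begin with the one bond that breaks. The path starts from a C7-C2 distance of 1.57 Å at the reactant end of the path. The saddle of the path shows a C7-C2 distance of 2.14 Å at the transition state. The forecast of 2.10 Å for C7-C2 is 0.04 Å shorter than the calculated value and counts as a hit. This structure carries a single imaginary frequency of 528i cm-1. The path runs in one stage.

Next I ask how high the climb is. Energies are given in electronic energy at M06-2X/def2-TZVP//B3LYP-D3(BJ)/def2-SVP in the gas phase, unless something else is named, and a barrier is counted from the reactant at its lowest located minimum. The calculation gives a barrier in electronic energy above the reactant at its lowest located minimum at M06-2X/def2-TZVP//B3LYP-D3(BJ)/def2-SVP in the gas phase that comes to 29.8 kcal/mol. The blind forecast of 30.0 kcal/mol for the barrier in electronic energy above the reactant at its lowest located minimum at M06-2X/def2-TZVP//B3LYP-D3(BJ)/def2-SVP in the gas phase lies 0.2 kcal/mol over the calculated value and counts as a hit. I turn to the two sides of the step. Between them lies a reaction energy in electronic energy between the separate, relaxed molecules of the two sides at M06-2X/def2-TZVP//B3LYP-D3(BJ)/def2-SVP in the gas phase that comes to 3.6 kcal/mol.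

Last come the bonds and the atoms. Bond orders are Wiberg bond orders in the IAO basis and charges are IAO charges, at B3LYP-D3(BJ)/def2-SVP. The breaking bond shows a C7-C2 bond order of 0.41 at the transition state. Beside it I set a C7-C1 bond order of 1.35 and a C9-C2 bond order of 1.34. For the drawn ring double bond I read a C1-C9 bond order of 1.33. I check the two ends of the breaking bond next. On the carbonyl carbon I find a charge of 0.37 e on C7 at the reactant end of the path, and then a charge of 0.37 e on C7 at the transition state. On the benzyl-bearing carbon I find a charge of -0.16 e on C2 at the reactant end of the path, and then a charge of -0.22 e on C2 at the transition state. One more number places the breaking bond on its way. C7-C2 stands at 59% of its change in bond order. As to the look of the transition state, the blind forecast that the transition state would be central holds: the transition state is central.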